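The forecaster thought at once that an uncatalysed exchange among four centres should be hard. It reasoned that one carbon-carbon single bond would have to give way in the same event in which two new ones are built. Read from the drawn structures, the task is plain. Partner A is `C#[C:5][C:1](N)=O`, which bears C1 and C5, and partner B is `C/[CH:6]=[CH:8]\N`, which bears C6 and C8. In partner A the carbon C1 of the amide group is joined directly to the alkyne carbon C5. In partner B the carbon C6 bears a methyl group and the carbon C8 bears an amino group, and a double bond links the two. In the product the two carbons of partner B stand between C1 and C5. The bond C8-C1 forms, the bond C6-C5 forms, and the bond C1-C5 breaks. The reacting atoms make up a ring of four atoms at the saddle point.

The forecaster reasoned that the amino group on C8 would push electron density onto C6. It reasoned that C6 should therefore act as the attacking end of partner B. The forecaster mistook C5 for the receiving end of partner A because the alkyne adjoins the amide group, which in fact makes the far, terminal carbon the electrophilic end of the alkyne. C6-C5 was thus expected to be the tighter of the two new contacts at the saddle point, and C8-C1 was expected to remain the wider one. The forecaster argued that the array of four centres would enjoy no special stabilisation. The barrier was therefore expected to stay forbidding despite the help of the substituents. The forecaster assumed that the old bond would already be stretched while the new ones were still incomplete, and it concluded that the transition state should be central.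

The geometry of the saddle point comes first. For the contact between the carbon that bears the amino group and the carbon of the amide group, the optimised structure has C8-C1 at 1.72 Å at the transition state, set against C8-C1 at 1.55 Å at the product end of the path. The blind forecast of 2.50 Å for C8-C1 at the transition state was 0.78 Å too long. The other new contact joins the carbon that bears the methyl group to the alkyne carbon, and here the calculation finds C6-C5 at 1.95 Å; the same bond ends as C6-C5 at 1.47 Å at the product end of the path. On this second distance, the blind forecast of 2.05 Å for C6-C5 at the transition state was 0.10 Å too long, which counts as a hit. The guess that C6-C5 would be the tighter of the two new contacts, however, does not hold. The bond that has to go starts as C1-C5 at 1.47 Å at the reactant end of the path and stands as C1-C5 at 1.63 Å at the transition state.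

Lengths alone do not tell how much bonding each contact carries, and for that a convention is needed: by bond order is meant the Wiberg bond order in the IAO basis, by charge the IAO charge, at B3LYP-D3(BJ)/def2-SVP. By this count, C8-C1 has covered 75% of the way to its product bond order at the transition state, while C6-C5 has covered 39% of the way to its product bond order. For the bond inside partner A, C1-C5 has covered 28% of the way to its product bond order. The former double bond of partner B shows a C8-C6 bond order of 1.08. Electrons also move between the molecules: partner B has given up 0.26 e of charge at the transition state. On average the three forming and breaking bonds stand at 47% of their change in bond order at the transition state. As to where the saddle point lies on the way from reactants to product, the blind forecast that the transition state would be central holds: the transition state is central.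

What remains is the height of the climb. A word on the convention: energies are given in electronic energy at M06-2X/def2-TZVP//B3LYP-D3(BJ)/def2-SVP in the gas phase, unless something else is named, and a barrier is counted from the separated molecules. The cost can be split into the bending of each molecule into its shape at the saddle point and the energy of bringing the bent molecules into contact, and the 43.4 kcal/mol of electronic energy to distort partner A, the 29.2 kcal/mol of electronic energy to distort partner B and the electronic interaction energy of 1.5 kcal/mol between them add up to the barrier of 74.1 kcal/mol in electronic energy above the separated molecules at B3LYP-D3(BJ)/def2-SVP in the gas phase. Between the two molecules, the electronic distortion energy of partner B at B3LYP-D3(BJ)/def2-SVP in the gas phase, 29.2 kcal/mol, is smaller than that of partner A, 43.4 kcal/mol. With the single-point energy on the same geometry, the reaction faces a 77.0 kcal/mol barrier in electronic energy above the separated molecules at M06-2X/def2-TZVP//B3LYP-D3(BJ)/def2-SVP in the gas phase. The blind forecast of 45.0 kcal/mol for the barrier in electronic energy above the separated molecules at M06-2X/def2-TZVP//B3LYP-D3(BJ)/def2-SVP in the gas phase was 32.0 kcal/mol too low.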